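`c1cncc(S[C:3]([O:8][CH2:2][CH:6]=[CH2:7])=[S:5])c1`

The ring of atoms in which the bonds change has six members, S5, C3, O8, C2, C6 and C7, in the reaction `c1cncc(S[C:3]([O:8][CH2:2][CH:6]=[CH2:7])=[S:5])c1>>c1cncc(S[C:3](=[O:8])[S:5][CH2:7][CH:6]=[CH2:2])c1`. As drawn, from left to right, this step is a [3,3] rearrangement of an O-allylic thiono compound to the S-allylic thiolo compound, drawn as one step. The reactant, `[CH2:7]=[CH:6][CH2:2][O:8][C:3](=[S:5])Sc1cccnc1`, is a neutral molecule in which an allyl group is bound through its methylene carbon C2 to O8, and O8 is bound to C3, the carbon that bears S5 as a thiocarbonyl sulfur. C6 and C7 are the two carbons of the terminal alkene of this allyl group. The product, `[CH2:2]=[CH:6][CH2:7][S:5][C:3](=[O:8])Sc1cccnc1`, is also a neutral molecule, with the allyl group bound through C7 to S5 and with a carbonyl group at C3. The new bond is S5-C7, between the thiocarbonyl sulfur and the terminal alkene carbon. O8-C2 breaks. C3-O8 rises to a double bond, and S5-C3 drops to a single bond. In the allyl unit, C2-C6 rises to a double bond and C6-C7 drops to a single bond, and C2 is the terminal alkene carbon of the product. C3 also bears a sulfur atom attached to a pyridine ring at a position meta to the ring nitrogen. C2 and C7 each carry two hydrogens, and C6 carries one.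

In this class one molecule becomes another; energies, geometries and harmonic frequencies alike come from B3LYP-D3(BJ)/def2-SVP, gas phase; each reaction energy is the difference between the reactant and the product, each at its lowest located minimum: what the product side has, less what the reactant side has; free energies are for ideal gases at 298.15 K, each species at 1 atm. A correction of -1.2 kcal/mol leads from this step's reaction energy of -12.5 kcal/mol in electronic energy to -13.7 kcal/mol in free energy. The number of molecules stays the same, so translation and nearly all rotation carry over: the entropy term alone comes to -0.7 kcal/mol; beside the entropy term stands -0.5 kcal/mol of zero-point energy and thermal enthalpy. Class aside, over 14,077 computed steps in which one molecule becomes another, none larger than 26 non-hydrogen atoms, 0.0 kcal/mol is the median correction, and from -1.7 kcal/mol to +2.8 kcal/mol lie four in five; for any such step of a class not counted here the electronic reaction energy stands as the estimate; margin 2.8 kcal/mol. Narrowed to this class (344 counted steps) the median correction is -1.0 kcal/mol and four in five fall between -1.8 kcal/mol and -0.2 kcal/mol; the step told here stands inside that range. On a further step of the class the estimate of the reaction energy in free energy is its electronic reaction energy less 1.0 kcal/mol, give or take 0.8 kcal/mol, as far as that range reaches from the median; a margin here is on the correction alone, not on the reaction energy's own accuracy. On this step the coarser rule adds nothing: -12.5 kcal/mol against -13.7 kcal/mol computed, 1.2 kcal/mol apart, inside the coarser rule's margin of 2.8 kcal/mol. The class's rule yields -12.5 kcal/mol less 1.0 kcal/mol, that is -13.5 kcal/mol, and leaves 0.2 kcal/mol to the computed -13.7 kcal/mol: inside the class's margin of 0.8 kcal/mol; of the two the class's rule lands nearer.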